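Start with the groups on the reacting atoms in `COC(=O)[C:2]#[N+:9][S-:8].C[C:5](C)=[CH:7]OC(F)(F)F>>COC(=O)[C:2]1=[N:9][S:8][C@@H:7](OC(F)(F)F)[C:5]1(C)C`. C2 carries an ester group and is joined by a triple bond to N9, which carries S8 at the end of the chain. In the other molecule C5 carries two methyl groups and is joined by a double bond to C7, which carries one hydrogen and a trifluoromethoxy group.

As drawn, from left to right, this step is a 1,3-dipolar cycloaddition of a nitrile sulfide to an alkene.

What changes as drawn? C2-C5 forms as a new bond, and S8-C7 closes the ring. C2-N9 drops to a double bond, and C5-C7 drops to a single bond. The product is a five-membered ring of one sulfur, one nitrogen and three carbons.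

How high should the climb be? The forecaster reasoned that the ester group would make C2 the electrophilic end of the dipole. It expected the nucleophilic C5 to reach toward C2. The forecaster expected the two methyl groups on C5 and the weak donor power of the trifluoromethoxy group to push the barrier above that of a simpler electron-rich alkene.

How much energy should the step release? The forecaster thought of nitrile sulfides as high-energy, weakly bound dipoles. It reasoned that turning a carbon-nitrogen triple bond and a carbon-carbon double bond into two new sigma bonds and a carbon-nitrogen double bond would release that stored energy.

Numbers need a convention: barriers are counted from the separated molecules; unless something else is named they are given in electronic energy, in the gas phase, at ωB97M-V/def2-TZVP//B3LYP-D3(BJ)/def2-SVP. The calculation finds a barrier in electronic energy above the separated molecules at ωB97M-V/def2-TZVP//B3LYP-D3(BJ)/def2-SVP in the gas phase that comes to 11.6 kcal/mol. The blind forecast of 13.0 kcal/mol for the barrier in electronic energy above the separated molecules at ωB97M-V/def2-TZVP//B3LYP-D3(BJ)/def2-SVP in the gas phase came out 1.4 kcal/mol too high, which counts as a hit.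

Where does the count begin? The separated molecules are one zero. The reactant end of the path is another, where the two partners stand as a complex. The same saddle point then carries a barrier in electronic energy above the complex of the two partners at ωB97M-V/def2-TZVP//B3LYP-D3(BJ)/def2-SVP in the gas phase that comes to 19.4 kcal/mol. The distance between the two zeros has a value of its own. Counted from the complex of the two partners the barrier in electronic energy at B3LYP-D3(BJ)/def2-SVP in the gas phase is 10.7 kcal/mol higher than counted from the separated molecules. One caution: in a basis of this size each partner borrows the other's basis functions once the two are close, which lowers the complex and the transition state by a few kcal/mol against the separated molecules (basis-set superposition).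

What does the choice of method do to the height? Hold the structures still and change only the method. Keeping the structures of the saddle point and of the minima on both sides as B3LYP-D3(BJ)/def2-SVP gave them, the barrier in electronic energy above the separated molecules in the gas phase is 6.6 kcal/mol at B3LYP-D3(BJ)/def2-SVP, 16.4 kcal/mol at B3LYP/6-31G(d), 6.3 kcal/mol at B3LYP-D3(BJ)/6-31G(d), 12.8 kcal/mol at ωB97X-D/6-311+G(d,p) and 11.6 kcal/mol at ωB97M-V/def2-TZVP.

Now the shifts, one method at a time. Set against B3LYP-D3(BJ)/def2-SVP, B3LYP/6-31G(d)//B3LYP-D3(BJ)/def2-SVP raises the barrier, counted from the separated molecules, by 9.9 kcal/mol, both in electronic energy in the gas phase. Next in the row, set against B3LYP-D3(BJ)/def2-SVP, B3LYP-D3(BJ)/6-31G(d)//B3LYP-D3(BJ)/def2-SVP moves the barrier, counted from the separated molecules, by 0.3 kcal/mol, which counts as about the same, both in electronic energy in the gas phase. Then, set against B3LYP-D3(BJ)/def2-SVP, ωB97X-D/6-311+G(d,p)//B3LYP-D3(BJ)/def2-SVP raises the barrier, counted from the separated molecules, by 6.3 kcal/mol, both in electronic energy in the gas phase.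

Where does the step lead? The path ends with a reaction energy in electronic energy between the minima at the two ends of the path at ωB97M-V/def2-TZVP//B3LYP-D3(BJ)/def2-SVP in the gas phase that comes to -48.4 kcal/mol. The step also shows a reaction energy in electronic energy between the minima at the two ends of the path at B3LYP-D3(BJ)/def2-SVP in the gas phase that comes to -35.0 kcal/mol. The two sides stand at a reaction energy in electronic energy between the separate, relaxed molecules of the two sides at ωB97M-V/def2-TZVP//B3LYP-D3(BJ)/def2-SVP in the gas phase that comes to -56.2 kcal/mol. The blind forecast of -50.0 kcal/mol for the reaction energy in electronic energy between the separate, relaxed molecules of the two sides at ωB97M-V/def2-TZVP//B3LYP-D3(BJ)/def2-SVP in the gas phase came out 6.2 kcal/mol too high.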